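Start with what the forecaster could see, and what stayed hidden. It had the two drawn structures, the bonds that change, the method and the medium. It had no energy, no length and no bond order from the calculation. You have the same drawing in front of you: `C=[C:1]1CC(=O)[C:3](O)([NH2:4])[CH2:7]1>>C=[C:1](CC(=O)[C:3](O)=[CH2:7])[NH2:4]`.

What does the drawing say? The reactant `C=[C:1]1CC(=O)[C:3]([NH2:4])(O)[CH2:7]1` is a five-membered carbon ring. C1 carries a methylene group outside the ring. C3 carries a hydroxyl group and the amino nitrogen N4, and it sits next to the ring ketone. C7 is the ring methylene between C1 and C3. In the step C1-N4 forms. C1-C7 breaks, so the ring opens. C3-N4 breaks too. C3-C7 rises to a double bond. The open chain `C=[C:1]([NH2:4])CC(=O)[C:3](=[CH2:7])O` results. The reacting atoms C1, C7, C3 and N4 form a ring of four atoms at the transition state.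

How did the forecaster get from there to a barrier? The forecaster reasoned that the migrating nitrogen would have to be partly bonded to two carbons at once while both scissile bonds are stretched, and it reasoned that this should be costly. It thought the hydroxyl group on C3 and the methylene group on C1 would help somewhat. With no proton relay and no base at hand, the forecaster expected the nitrogen lone pair to do all the work. On the geometry, the forecaster expected both breaking bonds to be stretched but not gone, and it expected the bond to nitrogen to break over the shorter distance. With both partial bonds pictured near their midpoints, the transition state should sit centrally.

Now to the optimised saddle point, bond by bond. Take the ring bond that opens: the path begins with C1-C7 measuring 1.52 Å at the reactant end of the path, and the saddle point has C1-C7 measuring 2.01 Å at the transition state. The forecast of 2.20 Å for C1-C7 was 0.19 Å too long. And the bond from which nitrogen departs? The structures show C3-N4 measuring 1.45 Å at the reactant end of the path and C3-N4 measuring 1.53 Å at the transition state. For this length, the forecast of 2.00 Å for C3-N4 was 0.47 Å too long.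

How far has each bond come? A word on terms: by bond order is meant the Wiberg bond order in the IAO basis, by charge the IAO charge, at B3LYP-D3(BJ)/def2-SVP. In the calculation C1-N4 stands at 65% of its change in bond order at the transition state, and C1-C7 stands at 49% of its change in bond order. For the third bond, C3-N4 stands at 17% of its change in bond order. Over all of them, on average the three forming and breaking bonds stand at 44% of their change in bond order. Where the saddle point lies: the blind forecast that the transition state would be central holds: the saddle point is central.

How high is the climb? The convention: what follows is electronic energy at ωB97M-V/def2-TZVP on geometries from B3LYP-D3(BJ)/def2-SVP in the gas phase wherever nothing else is named, with each barrier counted from the minimum at the reactant end of the path. The computed path has an 87.9 kcal/mol barrier in electronic energy above the minimum at the reactant end of the path at ωB97M-V/def2-TZVP//B3LYP-D3(BJ)/def2-SVP in the gas phase. On that figure, the blind forecast of 48.0 kcal/mol for the barrier in electronic energy above the minimum at the reactant end of the path at ωB97M-V/def2-TZVP//B3LYP-D3(BJ)/def2-SVP in the gas phase was 39.9 kcal/mol too low.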